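I begin at the reactant end of the path, with the structures. Here every bond stands as drawn. The whole step: `F[C@H:8]1[CH2:3][CH:2]=[N:5]1>>F/[CH:8]=[N:5]/[CH:2]=[CH2:3]`.

I read the left side. `F[C@H:8]1[CH2:3][CH:2]=[N:5]1` is a ring of four atoms. C8 carries the fluorine and one hydrogen, and it is the stereocentre. It is bonded to C3 and to N5. C3 is a methylene group between C8 and C2. C2 and N5 share the double bond of the ring, and C2 carries one hydrogen.

Now the right side. `F/[CH:8]=[N:5]/[CH:2]=[CH2:3]` has no ring. It is an open chain: the fluorine on C8, then N5, then C2, then C3 as a methylene end.

As drawn, from left to right, this step is a four-electron ring opening of a 1-azetine.

I list the changes, bond by bond. C3-C8 breaks. It is the one bond that is lost. No bond forms as a new link between atoms. C3-C2 rises to a double bond. N5-C8 rises to a double bond. C2-N5 drops to a single bond. That is my list of four, and I will follow the bond that breaks.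

I need a convention for the numbers now. Energies are given in electronic energy at B3LYP-D3(BJ)/def2-SVP in the gas phase, unless something else is named, and a barrier is counted from the minimum at the reactant end of the path. I also need one for the bonds. By bond order is meant the Wiberg bond order in the IAO basis.

I look at C3-C8, the bond that breaks. 1% into the stretch of the path in which the bonds change, the electronic energy at B3LYP-D3(BJ)/def2-SVP in the gas phase stands at 8.3 kcal/mol above the minimum at the reactant end of the path; C3-C8 is 1.69 Å long (bond order 0.92).

Where does the transition state lie? The transition state lies at 42% of the stretch of the path in which the bonds change.

How far have the bond changes come at that place? Judged by how far the bond changes have come, the transition state is central.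

How high is the saddle point? I write the climb down as a 26.3 kcal/mol barrier in electronic energy above the minimum at the reactant end of the path at B3LYP-D3(BJ)/def2-SVP in the gas phase. Right beside it stands a 29.2 kcal/mol barrier in electronic energy above the minimum at the reactant end of the path at ωB97M-V/def2-TZVP//B3LYP-D3(BJ)/def2-SVP in the gas phase.

How many stages does the path have? The path has a single stage.

Where does the breaking bond reach the middle of its change? C3-C8 reaches half of its change at 44% of the stretch of the path in which the bonds change.

I go back to C3 and C8 and read their distance once again. 74% into the stretch of the path in which the bonds change, the electronic energy at B3LYP-D3(BJ)/def2-SVP in the gas phase stands at 14.5 kcal/mol above the minimum at the reactant end of the path; C3-C8 is 2.33 Å long (bond order 0.18).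

At 74% of that stretch the path is not yet at its end: the energy there lies 26.8 kcal/mol above the minimum at the product end of the path. For the step as a whole I note a -12.3 kcal/mol reaction energy in electronic energy between the minima at the two ends of the path at B3LYP-D3(BJ)/def2-SVP in the gas phase.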